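`C[C@@H:1]1[C:7](=O)[CH:9]=[C:2]1c1cccc(C#N)c1`

How far does C7-C1 have to stretch before the four-membered ring lets go? Let us put the step on the board: `C[C@@H:1]1[C:7](=O)[CH:9]=[C:2]1c1cccc(C#N)c1>>C/[CH:1]=[C:2](/c1cccc(C#N)c1)[CH:9]=[C:7]=O`. The step drawn here, read from left to right, is an electrocyclic ring opening of a cyclobutenone to a vinylketene.

We walk round the ring as drawn. C1 carries the methyl group and a hydrogen. C7 is the carbonyl carbon, and it is joined to C1 on one side and to C9 on the other. C9 carries a hydrogen, and C2 carries the phenyl ring, with the cyano group meta to the point of attachment. The ring double bond lies between C2 and C9.

Now we compare this with the right-hand side. One bond breaks, C7-C1, and none forms. The others reorganise: C7-C9 rises to a double bond, C2-C1 rises to a double bond, and C9-C2 drops to a single bond. The methyl group ends up on one end of the new alkene, and the aryl ring on the other.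

Let us take the opening question. We start from the reactant, with a C7-C1 distance of 1.57 Å at the reactant end of the path, and the saddle point has a C7-C1 distance of 2.11 Å at the transition state.

How far has each bond moved by then? We need a measure for that: the bond orders are of Wiberg's kind, in the IAO basis and the charges are IAO charges. The breaking bond appears as C7-C1 with a bond order of 0.41 at the transition state. Around the ring, the optimised structure has C7-C9 with a bond order of 1.35, C2-C1 with a bond order of 1.29 and C9-C2 with a bond order of 1.34. C7-C1 stands at 58% of its change in bond order.

Where does that place the saddle point between the two ends of the path? The transition state is central. Is there any intermediate on the way across? The path runs in one stage.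

What happens to the charge on the two atoms as they part? The calculation has a charge of 0.37 e on C7 at the reactant end of the path beside a charge of 0.40 e on C7 at the transition state. At the other end of the breaking bond, we find a charge of -0.15 e on C1 at the reactant end of the path beside a charge of -0.21 e on C1 at the transition state.

Now for the height of the pass. Barriers are counted from the minimum at the reactant end of the path; unless something else is named they are given in electronic energy, in the gas phase, at B3LYP-D3(BJ)/def2-SVP. The climb comes out as a 28.2 kcal/mol barrier at B3LYP-D3(BJ)/def2-SVP in the gas phase, in electronic energy, above the minimum at the reactant end of the path.

And where does the step end, once the ring is open? The calculation places it at a reaction energy of -0.3 kcal/mol at B3LYP-D3(BJ)/def2-SVP in the gas phase, in electronic energy, between the minima at the two ends of the path.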